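Which groups sit on the reacting atoms of `[CH2:6]=[N+:8]=[N-:9].Brc1ccc(C[C:7]#[CH:4])cc1>>Brc1ccc(C[C:7]2=[CH:4][N:9]=[N:8][CH2:6]2)cc1`? The step drawn here, read from left to right, is a 1,3-dipolar cycloaddition of a diazo compound to an alkyne.

In the diazo compound `[CH2:6]=[N+:8]=[N-:9]`, C6 carries two hydrogens and is bonded to N8. N8 bears the formal positive charge, and N9, the terminal nitrogen, bears the formal negative charge. In the alkyne `[CH:4]#[C:7]Cc1ccc(Br)cc1`, C4 is the terminal carbon and carries one hydrogen. C7 carries a methylene group, and that methylene links the alkyne to a benzene ring with a bromine atom para to it.

Which new bonds join the two molecules? Two bonds form: C6-C7 joins the diazo carbon to the substituted alkyne carbon, and N9-C4 joins the terminal nitrogen to the terminal alkyne carbon.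

What becomes of the bonds already drawn at these atoms? C6-N8 drops to a single bond. C7-C4, a triple bond in the alkyne, is a double bond in the product.

What does the product contain? The product `Brc1ccc(C[C:7]2=[CH:4][N:9]=[N:8][CH2:6]2)cc1` has a five-membered ring of C7, C4, N9, N8 and C6, and it carries no formal charges.

A barrier is counted from the separated molecules; a solvent model enters by single points alone, on the geometries optimised in the gas phase; the level is B3LYP-D3(BJ)/def2-SVP throughout, and the kind of energy is electronic.

For this step the calculation gives a barrier of 14.7 kcal/mol in a conductor-like polarizable continuum model of acetonitrile and of 14.0 kcal/mol in the SMD (solvation model based on density) continuum model of acetonitrile, and the shift is -0.7 kcal/mol.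

Looking at all 520 counted steps of this class, this change of model moves the barrier by -0.8 kcal/mol in the median; -1.3 kcal/mol to -0.2 kcal/mol covers eight of ten steps; this step is one of the counted; it lies within that span.

When a further step of the class is taken up, the barrier in the conductor-like model of acetonitrile less 0.8 kcal/mol serves as the estimate of the one in the SMD model of acetonitrile, the margin being 0.6 kcal/mol, the span's greatest distance from the median; the margin takes up the spread of the shift: how near a continuum model comes to a real solvent is another matter; the margin of this class is larger than half of its median shift (0.6 kcal/mol against 0.8 kcal/mol): in eight of ten counted steps the barrier shifts the same way, by -1.3 kcal/mol at one end and -0.2 kcal/mol at the other.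

With this step's own numbers the rule reads 14.7 kcal/mol less 0.8 kcal/mol, or 13.9 kcal/mol; computed in the SMD model of acetonitrile, the barrier is 14.0 kcal/mol, so that 0.1 kcal/mol lies between the two, inside the margin; the barrier in the conductor-like model of acetonitrile, left as it is, lies 0.7 kcal/mol from the value computed in the SMD model of acetonitrile.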